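`C[S:8]Cc1ccco1.C1C[CH:3]([Br:4])C1`

This case starts from two small molecules. Sulfur S8 in `C[S:8]Cc1ccco1` bears two carbon groups: a methyl group and a methylene group. The methylene group links S8 to a furan ring, at the ring carbon next to the ring oxygen. S8 carries no formal charge in this partner. The other partner is the bromocyclobutane `C1C[CH:3]([Br:4])C1`. Its ring holds four carbon atoms. C3 is the ring carbon that bears Br4 and one hydrogen, and each of its two ring neighbours is a methylene group.

The reaction as drawn is `C[S:8]Cc1ccco1.C1C[CH:3]([Br:4])C1>>C[S@@+:8](Cc1ccco1)[CH:3]1CCC1.[Br-:4]`. The step drawn here, read from left to right, is a bimolecular alkylation of a sulfide by an alkyl halide to a sulfonium salt. Two bonds are at stake in this discussion, which stays with this single step. S8-C3 is the new bond, and C3-Br4 is lost. On the right-hand side S8 bears three carbon groups and a formal positive charge, and it is drawn with a defined configuration. The four-membered ring now hangs on sulfur, and Br4 stands apart as bromide with a formal negative charge. The furan ring and the cyclobutane ring both stay closed in the drawing, and no atom of the furan ring is labelled. The drawing leaves open what this change costs in energy and where S8, C3 and Br4 stand along the way.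

By bond order is meant the Wiberg bond order in the IAO basis, by charge the IAO charge. Energies are given in electronic energy at B3LYP-D3(BJ)/ma-def2-SVP (with p functions on hydrogen) in a conductor-like polarizable continuum model of acetonitrile, unless something else is named, and a barrier is counted from the complex of the two partners; the geometries were optimised in that medium too. Along the path the bonds change in one stage.

For S8 and Br4, each measured from C3, at 26% of the stretch of the path in which the bonds change the electronic energy at B3LYP-D3(BJ)/ma-def2-SVP (with p functions on hydrogen) in a conductor-like polarizable continuum model of acetonitrile is 16.1 kcal/mol above the complex of the two partners, with S8-C3 at 2.93 Å (bond order 0.08), C3-Br4 at 2.44 Å (0.65). Where does the transition state lie? The transition state lies at 50% of the stretch of the path in which the bonds change. How high is that saddle point? The calculation gives a barrier in electronic energy above the complex of the two partners at B3LYP-D3(BJ)/ma-def2-SVP (with p functions on hydrogen) in a conductor-like polarizable continuum model of acetonitrile that comes to 20.5 kcal/mol. Beside it stands a barrier in electronic energy above the complex of the two partners at ωB97M-V/def2-TZVP//B3LYP-D3(BJ)/ma-def2-SVP (with p functions on hydrogen) in a conductor-like polarizable continuum model of acetonitrile that comes to 26.5 kcal/mol. How far has the change in bond order gone at the transition state? The two forming and breaking bonds have made 47% of their change in bond order at the transition state, on average: by that measure (under 40% early, over 60% late) it is central; where it lies on the way, in per cent of the stretch, is another measure.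

Turning again to S8 and Br4, each measured from C3, at 99% of the stretch of the path in which the bonds change the electronic energy at B3LYP-D3(BJ)/ma-def2-SVP (with p functions on hydrogen) in a conductor-like polarizable continuum model of acetonitrile is 2.1 kcal/mol above the complex of the two partners, with S8-C3 at 2.01 Å (bond order 0.86), C3-Br4 at 3.22 Å (0.03). At 99% of that stretch the path is not yet at its end: the energy there lies 8.4 kcal/mol above the minimum at the product end of the path. The step as a whole has a reaction energy of -6.3 kcal/mol in electronic energy between the minima at the two ends of the path at B3LYP-D3(BJ)/ma-def2-SVP (with p functions on hydrogen) in a conductor-like polarizable continuum model of acetonitrile.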